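What the forecaster had before it was the pair of drawn structures, the list of bonds that change, and the kind of energy asked for; it had no geometry, no energy and no bond order. The reaction is `C1CO[B:4]([CH2:6][CH:3]=[CH2:7])O1.CC[CH:2]=[O:9]>>CC[C@@H:2]([CH2:7][CH:3]=[CH2:6])[O:9][B:4]1OCCO1`, and partner A is `[CH2:7]=[CH:3][CH2:6][B:4]1OCCO1`, which bears C3, B4, C6 and C7, and partner B is `CC[CH:2]=[O:9]`, which bears C2 and O9. Read off the drawing, C7-C2 forms and B4-O9 forms, while C6-B4 breaks. In the allyl unit, C3-C6 rises to a double bond and C7-C3 drops to a single bond. On the aldehyde side, O9-C2 drops to a single bond. The boron atom sits in a five-membered ring with two oxygen atoms and two methylene groups, and this ring is carried unchanged into the product.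

The forecaster reasoned that a carbon-boron bond and a carbonyl pi bond would be exchanged for a boron-oxygen bond and a carbon-carbon bond, and it thought that this exchange should release energy. From that it inferred that the transition state should lie early, with the new carbon-carbon contact expected to be still long and the old bond to boron expected to be stretched only somewhat. On the barrier, the forecaster argued that the glycol ester should leave boron acidic enough to engage the aldehyde oxygen. It thought that the ethyl group of the aldehyde would cost something in electrophilicity, so that the climb should be nudged upward. The unsubstituted allyl group was expected to add no further penalty.

The calculation locates a saddle point in which the reacting atoms form a ring of six atoms, a chair, with a single imaginary frequency of 212i cm-1. The geometry can be taken bond by bond. The carbon-carbon contact appears as C7-C2 at 2.32 Å at the transition state, against C7-C2 at 1.54 Å at the product end of the path. The blind forecast of 2.25 Å for C7-C2 at the transition state was 0.07 Å too short, which counts as a hit. The bond from the allyl group to boron starts as C6-B4 at 1.58 Å at the reactant end of the path and is found as C6-B4 at 1.71 Å at the transition state. On this distance, the forecast of 1.85 Å for C6-B4 was 0.14 Å too long, which counts as a hit. The third contact of the ring is B4-O9 at 1.57 Å.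

How far each bond has come is a matter of bond orders, and here the charges are IAO charges and the bond orders are of Wiberg's kind, in the IAO basis, at B3LYP-D3(BJ)/def2-SVP. By that measure C7-C2 has covered 27% of the way to its product bond order at the transition state, and C6-B4 has covered 25% of the way to its product bond order. For the boron-oxygen contact, B4-O9 has covered 57% of the way to its product bond order. Over the set, the three forming and breaking bonds have made 36% of their change in bond order on average. As to where the saddle point lies on the path, the blind forecast that the transition state would be early holds: the transition state is early.

The energies remain, and a convention is needed for them: unless something else is named, an energy here is an electronic energy with zero-point energy at ωB97M-V/def2-TZVP on geometries from B3LYP-D3(BJ)/def2-SVP in the gas phase, and a barrier is counted from the separated molecules. The overall change in the calculation is a -36.4 kcal/mol reaction energy in electronic energy with zero-point energy between the separate, relaxed molecules of the two sides at ωB97M-V/def2-TZVP//B3LYP-D3(BJ)/def2-SVP in the gas phase. The height of the saddle point depends on the functional and basis set applied to the same geometries. At the level of the geometry itself there is a barrier of 3.9 kcal/mol in electronic energy with zero-point energy above the separated molecules at B3LYP-D3(BJ)/def2-SVP in the gas phase. Two further treatments give a barrier of 7.3 kcal/mol in electronic energy with zero-point energy above the separated molecules at M06-2X/def2-TZVP//B3LYP-D3(BJ)/def2-SVP in the gas phase and a barrier of 11.5 kcal/mol in electronic energy with zero-point energy above the separated molecules at ωB97X-D/6-311+G(d,p)//B3LYP-D3(BJ)/def2-SVP in the gas phase. The remaining treatment yields a barrier of 9.1 kcal/mol in electronic energy with zero-point energy above the separated molecules at ωB97M-V/def2-TZVP//B3LYP-D3(BJ)/def2-SVP in the gas phase. The blind forecast of 13.0 kcal/mol for the barrier in electronic energy with zero-point energy above the separated molecules at ωB97M-V/def2-TZVP//B3LYP-D3(BJ)/def2-SVP in the gas phase was 3.9 kcal/mol too high.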